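`C[C@H:8]1[O:4][CH:6]=[C:7]1c1ccncc1`

Start with the ring, class. It holds four atoms: O4, C6, C7 and C8. C8 carries a methyl group, C7 carries a pyridine ring, and C6 carries a hydrogen, while O4 is bonded to both C6 and C8. Here is the step as drawn: `C[C@H:8]1[O:4][CH:6]=[C:7]1c1ccncc1>>C/[CH:8]=[C:7](/c1ccncc1)[CH:6]=[O:4]`. As drawn, from left to right, this step is a four-electron ring opening of a 2H-oxete. What must change? O4-C8 breaks, O4-C6 rises to a double bond, C7-C8 rises to a double bond, and C6-C7 drops to a single bond.

How high is the saddle point on the way there? And is "the barrier" one number, or several? You need a convention before you can answer: energies are given in electronic energy at ωB97M-V/def2-TZVP//B3LYP-D3(BJ)/def2-SVP in the gas phase, unless something else is named, and a barrier is counted from the reactant at its lowest located minimum. On that footing, the step has a barrier in electronic energy above the reactant at its lowest located minimum at ωB97M-V/def2-TZVP//B3LYP-D3(BJ)/def2-SVP in the gas phase that comes to 31.2 kcal/mol.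

Now walk through the kinds of energy. Bring in zero-point energy, and the calculation finds a barrier in electronic energy with zero-point energy above the reactant at its lowest located minimum at ωB97M-V/def2-TZVP//B3LYP-D3(BJ)/def2-SVP in the gas phase that comes to 29.4 kcal/mol. Going from electronic energy to electronic energy with zero-point energy at B3LYP-D3(BJ)/def2-SVP in the gas phase lowers the barrier, counted from the reactant at its lowest located minimum, by 1.8 kcal/mol. What about enthalpy? Here you meet a barrier in enthalpy above the reactant at its lowest located minimum at ωB97M-V/def2-TZVP//B3LYP-D3(BJ)/def2-SVP in the gas phase that comes to 29.4 kcal/mol. And free energy? The harmonic treatment brings a barrier in free energy (harmonic, 1 atm) above the reactant at its lowest located minimum at ωB97M-V/def2-TZVP//B3LYP-D3(BJ)/def2-SVP in the gas phase that comes to 29.5 kcal/mol. Going from electronic energy to free energy (harmonic, 1 atm) at B3LYP-D3(BJ)/def2-SVP in the gas phase lowers the barrier, counted from the reactant at its lowest located minimum, by 1.7 kcal/mol. Treat the low modes after Grimme, and you reach a barrier in free energy (low modes after Grimme, 1 atm) above the reactant at its lowest located minimum at ωB97M-V/def2-TZVP//B3LYP-D3(BJ)/def2-SVP in the gas phase that comes to 29.4 kcal/mol.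

What remains is the standard state. For dissolved species, the standard state of a free energy is the fixed concentration to which every species is referred. Change to that reference, and the harmonic treatment shows a barrier in free energy (harmonic, 1 M) above the reactant at its lowest located minimum at ωB97M-V/def2-TZVP//B3LYP-D3(BJ)/def2-SVP in the gas phase that comes to 29.5 kcal/mol. The treatment after Grimme shows a barrier in free energy (low modes after Grimme, 1 M) above the reactant at its lowest located minimum at ωB97M-V/def2-TZVP//B3LYP-D3(BJ)/def2-SVP in the gas phase that comes to 29.4 kcal/mol.

From where do you count? So far every count began at the reactant at its lowest located minimum. What about the minimum at the reactant end of the path? That starting point gives a barrier in electronic energy above the minimum at the reactant end of the path at ωB97M-V/def2-TZVP//B3LYP-D3(BJ)/def2-SVP in the gas phase that comes to 31.2 kcal/mol.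

Where does the step lead? The opening has a -18.3 kcal/mol reaction energy in electronic energy between the minima at the two ends of the path at ωB97M-V/def2-TZVP//B3LYP-D3(BJ)/def2-SVP in the gas phase. The calculation also gives a -20.5 kcal/mol reaction energy in electronic energy between the minima at the two ends of the path at B3LYP-D3(BJ)/def2-SVP in the gas phase.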